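In `N#Cc1cccc(/[CH:5]=[CH:3]\[CH2:1][SiH3:7])c1>>N#Cc1cccc([C@H:5]([CH:3]=[CH2:1])[SiH3:7])c1`, Si7-C5 forms and Si7-C1 breaks. The silyl group starts on C1, a methylene carbon, and ends on C5, the carbon that carries the cyano-substituted benzene ring. Between these two carbons stands C3. In the reactant C3 is double-bonded to C5 and singly bonded to C1; in the product the two are exchanged, so C1-C3 rises to a double bond and C3-C5 drops to a single bond. C5 then bears a hydrogen, the silyl group, the vinyl group and the ring, four different substituents, and the product is drawn as one enantiomer.

As drawn, from left to right, this step is a 1,3-silyl shift of an allylsilane.

The drawing says nothing yet about what this costs. How high is the saddle point between these two minima? And what does a quoted height mean: which energy, counted from where, by which method? A height is a statement only once its terms are named.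

The level is ωB97M-V/def2-TZVP//B3LYP-D3(BJ)/def2-SVP in the gas phase and the energies are given in electronic energy, unless something else is named; a barrier is counted from the reactant at its lowest located minimum.

For this saddle point the calculation finds a 48.1 kcal/mol barrier in electronic energy above the reactant at its lowest located minimum at ωB97M-V/def2-TZVP//B3LYP-D3(BJ)/def2-SVP in the gas phase.

A sceptic asks next what that figure owes to the method. The structures can be held still while only the energy evaluation is exchanged. What do other levels say of the very same points?

With the saddle point and the minima on both sides kept as optimised at B3LYP-D3(BJ)/def2-SVP, the barrier in electronic energy above the reactant at its lowest located minimum in the gas phase comes to 48.1 kcal/mol at B3LYP-D3(BJ)/def2-SVP, 46.7 kcal/mol at B3LYP-D3(BJ)/def2-TZVP, 44.1 kcal/mol at PBE0-D3(BJ)/def2-TZVP, 50.6 kcal/mol at ωB97X-D/def2-SVP and 48.1 kcal/mol at ωB97M-V/def2-TZVP.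

Each of these figures needs a reference, and the obvious one is the level on which the geometries were optimised. How far does each other level move the barrier from there? Take the same functional first.

Going from B3LYP-D3(BJ)/def2-SVP to B3LYP-D3(BJ)/def2-TZVP//B3LYP-D3(BJ)/def2-SVP, in electronic energy in the gas phase, lowers the barrier, counted from the reactant at its lowest located minimum, by 1.4 kcal/mol.

A different functional with that same basis is the next case.

Going from B3LYP-D3(BJ)/def2-SVP to PBE0-D3(BJ)/def2-TZVP//B3LYP-D3(BJ)/def2-SVP, in electronic energy in the gas phase, lowers the barrier, counted from the reactant at its lowest located minimum, by 4.0 kcal/mol.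

The last case keeps the original basis and exchanges the functional.

Going from B3LYP-D3(BJ)/def2-SVP to ωB97X-D/def2-SVP//B3LYP-D3(BJ)/def2-SVP, in electronic energy in the gas phase, raises the barrier, counted from the reactant at its lowest located minimum, by 2.5 kcal/mol.

Each shift is a sign and a size, and the reason for it stays an open question here.

One thing remains to be asked: where does the step lead, in energy, at the product end of the path?

The step has a 4.1 kcal/mol reaction energy in electronic energy between the minima at the two ends of the path at B3LYP-D3(BJ)/def2-SVP in the gas phase. The step also has a 3.0 kcal/mol reaction energy in electronic energy between the minima at the two ends of the path at ωB97M-V/def2-TZVP//B3LYP-D3(BJ)/def2-SVP in the gas phase.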